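How far along its path does the saddle point of this ring closure lie, and does the step go with others of its class?

Begin with what sits on the reacting atoms, which you can read straight from the reaction as drawn: `C[C:9]#[N+:7][C-:5](c1ccc(C#N)cc1)[CH:4]=[CH2:3]>>C[C:9]1=[N:7][C:5](c2ccc(C#N)cc2)=[CH:4][CH2:3]1`. Without labels, the reactant is `C=C[C-]([N+]#CC)c1ccc(C#N)cc1` and the product is `CC1=NC(c2ccc(C#N)cc2)=CC1`. C9 carries a methyl group. C5 carries a phenyl ring, and that ring has a cyano group in the para position. C4 carries one hydrogen, and C3 is a methylene end with two hydrogens. N7 carries no group of its own: it stands between C9 and C5 and bears the formal positive charge, while C5 bears the formal negative charge. The reacting chain therefore runs C9, N7, C5, C4, C3, five atoms in a row, with the aryl group on the middle atom and the methyl group on one terminal atom.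

As drawn, from left to right, this step is a 1,5-electrocyclisation of a C-vinyl nitrile ylide.

Now walk along that chain, bond by bond. C9 and C3 are its two ends, and in the reactant they are unconnected. In the product they are joined: C9-C3 forms, and it is the one new bond of the step. Nothing breaks outright, and three bonds of the chain change their order instead. C9-N7 is drawn triple in the reactant and double in the product. C5-C4 rises to a double bond. C4-C3 drops to a single bond.

Count the neighbours as a check. C9 starts with two, the methyl carbon and N7, and ends with three, C3 being the addition. C3 starts with C4 as its only heavy neighbour and ends with both C4 and C9, and it keeps its two hydrogens. The methyl group stays on C9, the aryl group stays on C5, and the cyano group on the aryl ring is drawn the same on both sides.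

The product is a neutral five-membered ring of one nitrogen and four carbons, with two double bonds drawn in it. The formal charges of the reactant are gone from it. The bond to watch along the path is C9-C3, the one that is new in the product.

Counted from the minimum at the reactant end of the path, the energies are electronic, at B3LYP-D3(BJ)/def2-SVP in the gas phase; how far a bond has come is measured by the share made of its change in Wiberg bond order from end to end of the path. This step's barrier is 11.6 kcal/mol and its reaction energy -42.5 kcal/mol. The saddle point in numbers: C9-C3 2.42 Å (bond order 0.30). The forming bond has come 25% of its way at the saddle point; the 66 steps of its class computed alike show a median of 25%, eight of ten between 24% and 25%: this step lies at the upper edge of that span, within a point of its end. Cut in two at their median reaction energy, -42.9 kcal/mol, these steps stand so: the more downhill half has its saddle points at a median of 24%, the other half at 25%: within a point of each other: in this class the two halves do not part; this step is of the less downhill half. Three classes, computed alike and ordered by their median reaction energies, each with that median and, behind it, the median of how far the bonds have come at its saddle points: this step's own class, 66 steps: -42.9 kcal/mol, 25%; 617 steps of the kind a hetero-Diels-Alder reaction of a diene with a heterodienophile: -15.4 kcal/mol, 43%; 208 steps of the kind an ester pyrolysis (syn elimination of an acid from a carboxylic or carbonic ester): +8.8 kcal/mol, 53%. In this step's class the bonds have come within one point of the class's median in eight of ten or more of the steps: so much to allow for on a next step of the class. This step's reaction energy is better taken from ωB97M-V/def2-TZVP, which on the same geometries gives -52.1 kcal/mol. At ωB97M-V/def2-TZVP the median reaction energy for this step's class would be about -51 kcal/mol in place of -42.9 kcal/mol.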